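`[H]/N=[CH:1]\C.N=[C:4]=[N:2]C=O`

Start with what sits at the reacting atoms, as drawn: a methyl group and the hydrogen H1 stand on C1, and a formyl group stands on N2, right next to C4: `[H]/N=[CH:1]\C.N=[C:4]=[N:2]C=O>>[H]/N=[C:4]([NH:2]C=O)/[C:1](C)=N/[H]`. The steps of one class all share one pattern of changing bonds between the same elements; in this step a carbon-carbon bond forms, a hydrogen-nitrogen bond forms, a carbon-hydrogen bond breaks and a carbon-nitrogen double bond becomes a single bond; the members are steps that start from two molecules, taken from a public data set and computed anew. The sorting looks at the changing bonds and at which of them share an atom, at nothing beyond in the molecules; the members hold up to 10 non-hydrogen atoms.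

What are the two molecules, then? The first is an imine, with C1 doubly bonded to a nitrogen that bears one hydrogen. The second is a carbodiimide: C4 stands between N2 and a nitrogen that bears one hydrogen, with a double bond to each of them. Which atom takes up H1? N2 does: the C1-H1 bond breaks and the N2-H1 bond forms. And what does C1 bond to in place of H1? You find your partner for it at C4: the C4-C1 bond forms, and the N2-C4 bond drops to a single bond. Which atoms take part at the saddle point? C1, C4, N2 and H1 form a ring of four atoms there. What do you find new in the product? C1 now bears the methyl group, its nitrogen and C4; C4 bears its own nitrogen, N2 and C1; N2 bears the formyl group, the former H1 and C4.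

In this class two molecules meet at the saddle point; its barriers here are measured from the separated molecules, at B3LYP-D3(BJ)/def2-SVP, on that level's own geometries and harmonic frequencies, each gas ideal at 1 atm, 298.15 K. Three terms lead from the electronic barrier to the free energy of activation: zero-point energy, thermal enthalpy, and minus the temperature times the entropy, each as a change. +10.0 kcal/mol: that is the correction of this step, whose barrier is 62.3 kcal/mol in electronic energy and 72.3 kcal/mol in free energy. Taken alone the entropy term amounts to +12.7 kcal/mol; joining two freely moving molecules into one unit at the saddle point trades translation and rotation for vibration. In the 75 steps counted for this class the median correction is +9.0 kcal/mol, four in five from +7.4 kcal/mol to +11.2 kcal/mol; this step's correction lies inside that range. Adding 9.0 kcal/mol to the electronic barrier of each of these steps gave the one in free energy to within 2.2 kcal/mol in at least four cases in five: the margin to keep. On this step the rule predicts 71.3 kcal/mol, the calculation finds 72.3 kcal/mol, 1.0 kcal/mol away, inside the margin.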